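`C[C:1]([CH:5]=[CH2:8])=[CH2:9].O=C1C=C(F)C(=O)[CH:7]=[CH:2]1`

On seeing the structures, the forecaster thought of a ring closure in which both new bonds are made at one saddle point. The drawn structures say what has to happen. One molecule carries a chain of four carbons, C8, C5, C1 and C9, with a methyl group on C1. The other is a six-membered ring with two carbonyl groups, a fluorine on one of its ring double bonds, and two unsubstituted carbons, C2 and C7, in the other. For the naming used below, partner A is `[CH2:8]=[CH:5][C:1](=[CH2:9])C`, which bears C1, C5, C8 and C9, and partner B is `O=C1[CH:2]=[CH:7]C(=O)C(F)=C1`, which bears C2 and C7. C8-C2 forms and C9-C7 forms, so that a new six-membered ring is fused onto the ring of partner B in the product `C[C:1]1=[CH:5][CH2:8][C@@H:2]2C(=O)C=C(F)C(=O)[C@@H:7]2[CH2:9]1`. Within partner A, C5-C1 rises to a double bond. C8-C5 drops to a single bond, C1-C9 drops to a single bond, and C2-C7 drops to a single bond.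

The forecaster reasoned that the methyl group on C1 pushes electron density toward the neighbouring terminus C9. It reasoned that C9 would therefore be the end of the chain that reaches further toward the other molecule. The forecaster argued that C7 should be the slightly more electrophilic of the two ring carbons, since the carbonyl group next to it adjoins the fluorine-bearing carbon, but this was probably a mistake, as that carbonyl group activates the far carbon, C2. From these two arguments it expected C9-C7 to be the shorter of the new contacts at the saddle point and C8-C2 to be the longer. The forecaster judged the reaction to be clearly exothermic, because two sigma bonds would be bought with two pi bonds. It concluded that the saddle point should lie on the reactant side, with both contacts still long. For the barrier, the forecaster assumed a favourable electronic pairing of the two molecules, and it expected the cost of bringing two free molecules into one structure to be added on top of that.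

The geometry comes before any energy. The optimised saddle point is the endo one, and its reacting atoms form a ring of six atoms. In that ring the calculation places C8-C2 at 2.24 Å at the transition state. The forecast of 2.33 Å for C8-C2 came out 0.09 Å too long, which counts as a hit. The second contact appears with C9-C7 at 2.27 Å. On this distance, the forecast of 2.18 Å for C9-C7 came out 0.09 Å too short, which counts as a hit. Set side by side, C8-C2 at the transition state, 2.24 Å, and C9-C7, 2.27 Å, are about the same. For reference, the finished bonds have C8-C2 at 1.54 Å at the product end of the path and C9-C7 at 1.53 Å.

How far has the bonding itself come at these distances? A convention is needed to answer: the charges are IAO charges and the bond orders are of Wiberg's kind, in the IAO basis, at B3LYP-D3(BJ)/def2-SVP. By that measure C8-C2 stands at 34% of its change in bond order at the transition state, and C9-C7 stands at 32% of its change in bond order. The four bonds that only change their order can be read in the same way. The chain of partner A shows a C8-C5 bond order of 1.50, a C5-C1 bond order of 1.35 and a C1-C9 bond order of 1.47. The ring carbons of partner B are joined by a C2-C7 bond order of 1.42. The whole set of changes is condensed into a synchronicity of 0.97 at the transition state, and the path runs in one stage. Regarding the place of the saddle point along the path, the blind forecast that the transition state would be early holds: this is an early transition state.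

Electron flow between the two molecules is a separate question, which the frontier orbitals and the fragment charges address. For the orbitals, the gap from the HOMO of partner A to the LUMO of partner B at B3LYP-D3(BJ)/def2-SVP, 2.5 eV, is smaller than the gap from the HOMO of partner B to the LUMO of partner A at B3LYP-D3(BJ)/def2-SVP, 7.0 eV. At the saddle point itself, partner A has given up 0.20 e of charge at the transition state.

What remains is the energy, and its convention has to be fixed once: barriers are counted from the separated molecules; unless something else is named they are given in free energy (low modes after Grimme, 1 atm), in the gas phase, at ωB97X-D/def2-TZVP//B3LYP-D3(BJ)/def2-SVP. Across the whole step the computed thermochemistry is a reaction energy of -26.2 kcal/mol in free energy (low modes after Grimme, 1 atm) between the separate, relaxed molecules of the two sides at ωB97X-D/def2-TZVP//B3LYP-D3(BJ)/def2-SVP in the gas phase. The endo saddle point stands for a 29.1 kcal/mol barrier in free energy (low modes after Grimme, 1 atm) above the separated molecules at ωB97X-D/def2-TZVP//B3LYP-D3(BJ)/def2-SVP in the gas phase. Here the blind forecast of 26.5 kcal/mol for the barrier in free energy (low modes after Grimme, 1 atm) above the separated molecules at ωB97X-D/def2-TZVP//B3LYP-D3(BJ)/def2-SVP in the gas phase came out 2.6 kcal/mol too low.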